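The bonds that have to be made and broken all lie within one four-carbon unit, and the reaction as drawn names them: `CN(C)c1ccc([C@@H:2]2[CH:1]=[CH:5][CH2:7]2)cc1>>CN(C)c1ccc(/[CH:2]=[CH:1]\[CH:5]=[CH2:7])cc1`. The step drawn here, read from left to right, is an electrocyclic ring opening of a cyclobutene. C2-C7 is the one bond that breaks. No bond forms between atoms that are unconnected in the reactant. The remaining changes lie along the chain of carbons that stays connected: C2-C1 rises to a double bond, C5-C7 rises to a double bond, and C1-C5 drops to a single bond.

The reactant holds a four-membered carbon ring, and running round that ring one meets C2, C1, C5 and C7. C1 and C5 are the two alkene carbons, joined by the one double bond of the ring, and each bears one hydrogen. C7 is a methylene carbon, bonded to C5 and to C2. C2 is the one ring carbon with a substituent: it bears one hydrogen and a benzene ring, and it is a stereocentre, drawn with a defined configuration. That benzene ring carries a dimethylamino group at the position para to C2. Neither the benzene ring nor the dimethylamino group has a bond among the changes listed above.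

The product is an open-chain diene, and the four-membered ring is gone. C2 is now an alkene carbon bearing the aryl group and one hydrogen, with its stereocentre gone, and C7 has become a methylene end. The aryl group and C5 stand cis across the new double bond at C2.

Both barriers are electronic energies in the gas phase, counted from the reactant at its lowest located minimum, on geometries from B3LYP-D3(BJ)/def2-SVP. -0.9 kcal/mol: by so much this step's barrier moves from B3LYP/def2-SVP, 36.5 kcal/mol, to B3LYP-D3(BJ)/def2-SVP, 35.6 kcal/mol. Over 208 steps of the class, computed alike, that change has a median of -0.7 kcal/mol; its middle eight tenths run from -1.0 kcal/mol to +0.1 kcal/mol: this step lies inside that span. The barrier at B3LYP/def2-SVP with the class's median added came within 0.8 kcal/mol of the barrier at B3LYP-D3(BJ)/def2-SVP in eight of ten or more of these steps: allow for as much on a next step of the class. For this step too the sum came within the allowance: 35.8 kcal/mol, 0.2 kcal/mol from its barrier at B3LYP-D3(BJ)/def2-SVP.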